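Consider the step `C[N:8](C)[C:4](=O)C[NH:5][C:2](=O)O>>O=[C:4]1C[NH:5]1.C[N:8](C)[C:2](=O)O`, in which one open-chain reactant gives two product molecules. How high is the barrier above the reactant, and how do N5-C2 and N8-C2 compare in how far along they are at the transition state? The saddle point and the energies are the RGD1 data set's: electronic energies at B3LYP-D3/TZVP in the gas phase, each side as the set optimised it, each molecule on its own. The set assigned the saddle point to this reaction with a trained classifier and reports no path followed from it at a DFT level. Bond orders (Wiberg, IAO basis) and IAO charges are ours, at B3LYP-D3(BJ)/def2-SVP on the set's geometries.

The solution begins with the drawn structures. In the reactant `C[N:8](C)[C:4](=O)C[NH:5][C:2](=O)O`, N8 carries two methyl groups and is bonded to the carbonyl carbon C4, and N5 is bonded to the carbonyl carbon C2 of the carbamic acid group. In the products, `O=[C:4]1C[NH:5]1` holds N5 and C4 in a ring of three atoms, and `C[N:8](C)[C:2](=O)O` holds N8 on C2. So N8-C2 and N5-C4 form, while N5-C2 and N8-C4 break. The reacting atoms form a ring of four atoms at the transition state.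

The forecaster reasoned that both breaking bonds are amide-like and would give up their lone-pair stabilisation on stretching. It reasoned that closing the small ring would distort the attack at C4, and that a four-centre arrangement would suffer from poor overlap with no assisting group at hand. A very costly saddle point was therefore expected. Both breaking bonds were expected to be stretched to a distance between bonded and nonbonded, with N5-C2 expected to be the slightly longer one.

For the height of the saddle point the calculation gives a barrier above the reactant that comes to 84.8 kcal/mol. The blind forecast of 60.0 kcal/mol for the barrier lies 24.8 kcal/mol under the calculated value. The two sides differ by a reaction energy of 54.4 kcal/mol. The way back has a reverse barrier of 30.4 kcal/mol above the separate products.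

Next come the two breaking bonds: N5-C2 at the transition state, 1.91 Å, is longer than N8-C4, 1.68 Å. For the bond at C2, the blind forecast of 2.08 Å for N5-C2 at the transition state is 0.17 Å longer than the calculated value. The forecast of 2.02 Å for N8-C4 is 0.34 Å longer than the calculated value.

The last question concerns the two bonds at C2. In shares of change, N5-C2 has made 66% of its change in bond order, and N8-C2 has made 65% of its change in bond order.

The answer: a barrier of 84.8 kcal/mol above the reactant at B3LYP-D3/TZVP; N5-C2 and N8-C2 equally far along at the transition state.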